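`C[C:9]([O:5][C@H:3](CO)[CH:1]=[CH2:8])=[CH2:7]`

Six atoms carry every change in this step: C7, C9, O5, C3, C1 and C8. In `C[C:9]([O:5][C@H:3](CO)[CH:1]=[CH2:8])=[CH2:7]` they stand as an open chain, with C7 at one end and C8 at the other, each a terminal methylene carbon. C3 bears the hydroxymethyl group, and C9 bears a methyl group.

What has to happen to reach `C[C:9](=[O:5])[CH2:7][CH2:8]/[CH:1]=[CH:3]/CO`? C7-C8 forms. O5-C3 breaks. C9-O5 rises to a double bond, and C3-C1 rises to a double bond. C7-C9 drops to a single bond, and C1-C8 drops to a single bond. At the saddle point the reacting atoms form a ring of six atoms, and its shape is a chair.

The drawing tells which bonds change. It is silent on the cost. How high is the barrier, and from which structure is it counted? A convention has to be fixed before any energy can be read: the level is B3LYP-D3(BJ)/def2-SVP in the gas phase and the energies are given in electronic energy, unless something else is named; a barrier is counted from the reactant at its lowest located minimum. The saddle point and the minima on both sides were optimised at that level, and every other level is a single point on those structures.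

With this settled, the climb comes out as a 23.3 kcal/mol barrier in electronic energy above the reactant at its lowest located minimum at B3LYP-D3(BJ)/def2-SVP in the gas phase. And what does the far side of the step return? The calculation finds a -17.9 kcal/mol reaction energy in electronic energy between the separate, relaxed molecules of the two sides at B3LYP-D3(BJ)/def2-SVP in the gas phase.

A sceptic now asks how much of such a number belongs to the molecule and how much to the level. Which level is to be questioned next? Keep the same name and exchange the basis set alone: set against B3LYP-D3(BJ)/def2-SVP, B3LYP-D3(BJ)/def2-TZVP//B3LYP-D3(BJ)/def2-SVP moves the barrier, counted from the reactant at its lowest located minimum, by 0.7 kcal/mol, which counts as about the same, both in electronic energy in the gas phase. For the reaction energy the same change of basis set brings a -17.8 kcal/mol reaction energy in electronic energy between the separate, relaxed molecules of the two sides at B3LYP-D3(BJ)/def2-TZVP//B3LYP-D3(BJ)/def2-SVP in the gas phase.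

What does another functional name do with the basis set of the geometry? Here, set against B3LYP-D3(BJ)/def2-SVP, PBE0-D3(BJ)/def2-SVP//B3LYP-D3(BJ)/def2-SVP raises the barrier, counted from the reactant at its lowest located minimum, by 2.8 kcal/mol, both in electronic energy in the gas phase. Its companion for the two sides of the step is a -19.5 kcal/mol reaction energy in electronic energy between the separate, relaxed molecules of the two sides at PBE0-D3(BJ)/def2-SVP//B3LYP-D3(BJ)/def2-SVP in the gas phase.

One level remains to be asked, and set against B3LYP-D3(BJ)/def2-SVP, ωB97X-D/def2-SVP//B3LYP-D3(BJ)/def2-SVP raises the barrier, counted from the reactant at its lowest located minimum, by 6.8 kcal/mol, both in electronic energy in the gas phase. The two sides of the step are separated there by a -19.6 kcal/mol reaction energy in electronic energy between the separate, relaxed molecules of the two sides at ωB97X-D/def2-SVP//B3LYP-D3(BJ)/def2-SVP in the gas phase.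

What does the whole row of barriers look like side by side? For this one saddle point, keeping the structures of the saddle point and of the minima on both sides as B3LYP-D3(BJ)/def2-SVP gave them, the barrier in electronic energy above the reactant at its lowest located minimum in the gas phase is 23.3 kcal/mol at B3LYP-D3(BJ)/def2-SVP, 22.6 kcal/mol at B3LYP-D3(BJ)/def2-TZVP, 26.1 kcal/mol at PBE0-D3(BJ)/def2-SVP and 30.2 kcal/mol at ωB97X-D/def2-SVP.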